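In `C[C:9]#[N+:4][CH2-:8].C[C:3]#[C:5]c1cccc(Cl)c1>>C[C:9]1=[N:4][CH2:8][C:5](c2cccc(Cl)c2)=[C:3]1C`, the bonds to be made are C9-C3 and C8-C5, and none has to be broken. As drawn, from left to right, this step is a 1,3-dipolar cycloaddition of a nitrile ylide to an alkyne. The ylide `[CH2-:8][N+:4]#[C:9]C` is built on the three-atom chain of C9, N4 and C8. C9 bears a methyl group and stands in a triple bond to N4, which carries the formal positive charge, while C8 is a methylene end with the formal negative charge. The alkyne `C[C:3]#[C:5]c1cccc(Cl)c1` has a triple bond between C3 and C5. C3 bears a methyl group, and C5 bears a phenyl ring with a chlorine atom meta to the alkyne. As drawn, the methyl-bearing C9 pairs with the methyl-bearing C3, and the methylene end C8 pairs with the aryl-bearing C5. The product `C[C:9]1=[N:4][CH2:8][C:5](c2cccc(Cl)c2)=[C:3]1C` contains a new five-membered ring of C9, N4, C8, C5 and C3 and has no formal charges: N4 is doubly bonded to C9, C8 is a ring methylene, and C3-C5 is a double bond. Counted from the separated molecules: electronic energies, gas phase, geometries from B3LYP-D3(BJ)/def2-SVP throughout. At B3LYP-D3(BJ)/def2-SVP this step's barrier is 6.0 kcal/mol, at ωB97M-V/def2-TZVP 9.0 kcal/mol: a move by +3.0 kcal/mol. Its class, 143 steps computed alike, has a median of +2.8 kcal/mol for that change, with eight of ten from +2.2 kcal/mol to +3.5 kcal/mol: this step lies inside that span. For a next step of this class computed alike, add the class's median to its barrier at B3LYP-D3(BJ)/def2-SVP and allow 0.7 kcal/mol either way for the barrier at ωB97M-V/def2-TZVP: eight of ten or more of the counted steps lay inside. Taken as it is, this step's barrier at B3LYP-D3(BJ)/def2-SVP misses the one at ωB97M-V/def2-TZVP by 3.0 kcal/mol; with the median added it reads 8.8 kcal/mol and misses by 0.2 kcal/mol: within the allowance. This step is itself among the 143 steps counted.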